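Bonds to make and break, read by their labels off the drawn step: `[BH3-:1][NH3+:7].CCC/[CH:9]=[N:8]/C>>[BH2:1][NH2:7].CCC[CH2:9][NH:8]C`.

The step drawn here, read from left to right, is a transfer of two hydrogens from an amine borane to an imine.

Start with the amine borane, `[BH3-:1][NH3+:7]`. B1 and N7 are its two non-hydrogen atoms, joined directly to each other. B1 bears three hydrogens, H1 among them, and a formal negative charge. N7 bears three hydrogens, H7 among them, and a formal positive charge. Nothing else is attached, so every hydrogen of this molecule sits on B1 or on N7, and the two formal charges cancel.

Now the imine, `CCC/[CH:9]=[N:8]/C`. Its reacting unit is the double bond C9-N8. C9 bears one hydrogen and a straight propyl chain; N8 bears a methyl group. This molecule has no formal charges. The propyl chain and the methyl group stay as drawn: none of their bonds changes in this step.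

Two bonds form, H7-N8 and H1-C9. Two bonds break, H7-N7 and B1-H1. The amine borane hands over one hydrogen from each of its two non-hydrogen atoms: H1 from boron ends on carbon, and H7 from nitrogen ends on the imine nitrogen. C9-N8 drops to a single bond. B1-N7 is drawn as a single bond on both sides of the arrow.

New in the amine `CCC[CH2:9][NH:8]C`: C9 now bears two hydrogens beside the propyl chain and N8, and N8 now bears a hydrogen beside the methyl group and C9. In `[BH2:1][NH2:7]`, B1 and N7 each bear two hydrogens, and neither atom carries a formal charge.

B3LYP-D3(BJ)/def2-SVP for energies, geometries and harmonic frequencies alike, ideal gases at 298.15 K and 1 atm each; in this class two molecules meet at the saddle point, and barriers count from the separated molecules.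

A Gibbs free energy of activation adds to the electronic barrier the changes in zero-point energy, thermal enthalpy and, times minus the temperature, entropy.

In electronic energy 5.3 kcal/mol, in free energy 14.5 kcal/mol: this reaction's correction comes to +9.2 kcal/mol.

Two molecules become one unit at the saddle point, so free motion turns into vibration: the entropy term alone comes to +11.6 kcal/mol.

51 reactions of the class are counted: their median correction is +10.0 kcal/mol, and four of five run from +9.1 kcal/mol to +11.7 kcal/mol; here it lies inside that range.

Adding 10.0 kcal/mol to the electronic barrier of each of these reactions gave the one in free energy to within 1.7 kcal/mol in at least four cases in five: the margin to keep.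

This reaction's own sum, 15.3 kcal/mol, misses the computed 14.5 kcal/mol by 0.8 kcal/mol: inside the margin.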